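In `COC[C:2]([S:4][CH2:6][CH:1]=[CH2:3])=[CH2:5]` the sulfur atom S4 links two unsaturated fragments. On one side it is bonded to C6, the methylene carbon of an allyl group that continues through C1 to the terminal carbon C3. On the other side it is bonded to C2, a vinyl carbon that carries the terminal methylene C5 and, as its remaining substituent, a methoxymethyl group. The product `COC[C:2](=[S:4])[CH2:5][CH2:3][CH:1]=[CH2:6]` is a thioketone with a butenyl chain on C2 and the same methoxymethyl group still in place. Reading the two drawings against each other gives the bond changes. C5-C3 forms and S4-C6 breaks. C2-S4 rises to a double bond and C6-C1 rises to a double bond. C5-C2 drops to a single bond and C1-C3 drops to a single bond. The six reacting atoms C3, C1, C6, S4, C2 and C5 close a ring of six atoms at the transition state, and on the path considered here this ring has the boat shape.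

From the structures alone one would expect both bond changes to take place within a single cyclic transition state, so that the path should run in one stage. The forecaster reasoned that the carbon-sulfur bond is long and weak and that the thiocarbonyl group formed is reasonably stabilised. The forecaster argued that the boat would cost more than the chair through eclipsing and through the two allylic fragments lying face to face, and it reasoned that the barrier should be set upward accordingly. The methoxymethyl group was expected to shift the barrier only slightly. The forecaster thought that the size of sulfur makes S4-C6 easy to stretch, whereas the new carbon-carbon bond would require the two fragments to come close. The rupture of S4-C6 was therefore expected to change before the closure of C5-C3. The forecaster judged that breaking and making would be roughly balanced at the saddle point and that the product would be only somewhat more stable than the sulfide, so it guessed a central transition state.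

Two conventions are needed to follow the path. For the energies, barriers are counted from the minimum at the reactant end of the path; unless something else is named they are given in electronic energy, in the gas phase, at B3LYP-D3(BJ)/def2-SVP. For the bonding, by bond order is meant the Wiberg bond order in the IAO basis, by charge the IAO charge. The two bonds to watch on the reactant side of the summit are the sulfur-carbon bond and the gap between the two terminal carbons: 26% into the stretch of the path in which the bonds change, the electronic energy at B3LYP-D3(BJ)/def2-SVP in the gas phase stands at 14.7 kcal/mol above the minimum at the reactant end of the path; C5-C3 is 2.55 Å long (bond order 0.10), S4-C6 is 2.15 Å long (0.74). The next thing to ask is where the summit lies, and the transition state comes at 50% of the stretch of the path in which the bonds change. On its position, the blind forecast that the transition state would be central holds: judged by how far the bond changes have come, the transition state is central. At the top the calculation gives a barrier of 21.4 kcal/mol in electronic energy above the minimum at the reactant end of the path at B3LYP-D3(BJ)/def2-SVP in the gas phase. A single-point energy on the same geometry yields a barrier of 29.2 kcal/mol in electronic energy above the minimum at the reactant end of the path at ωB97M-V/def2-TZVP//B3LYP-D3(BJ)/def2-SVP in the gas phase. As for the height, the blind forecast of 29.0 kcal/mol for the barrier in electronic energy above the minimum at the reactant end of the path at B3LYP-D3(BJ)/def2-SVP in the gas phase came out 7.6 kcal/mol too high. How do the two bonds share the path? S4-C6 is half changed at 45% of the stretch of the path in which the bonds change, and C5-C3 is half changed at 56% of that stretch. The sequence: the blind forecast that S4-C6 would change before C5-C3 along the path has the numbers leaning in its favour: they put S4-C6 ahead, though not by enough on every measure for a firm call. The forecast that the path would run in one stage holds: the path runs in one stage. What remains is the state of the new carbon-carbon bond and of the sulfur-carbon contact at the product end: 100% into the stretch of the path in which the bonds change, the electronic energy at B3LYP-D3(BJ)/def2-SVP in the gas phase stands at 2.9 kcal/mol above the minimum at the reactant end of the path; C5-C3 is 1.60 Å long (bond order 0.92), S4-C6 is 2.98 Å long (0.03).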